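Let us start with what the forecaster could see, and what not. It had the drawn structures, the list of bonds that change, and the method to be used. It had no number from the calculation. You are in the same position for a moment, so look at the reactant, `[H]/N=[CH:2]\[O:9]/[CH:5]=N/[H]`. An oxygen, O9, links two carbons, C2 and C5. Each of these carbons carries an imine nitrogen and a hydrogen. The products are `N=[CH2:2]` and `N=[C:5]=[O:9]`. What has to happen? H5 leaves C5 and lands on C2, and C2 lets go of O9. In bond terms, C5-H5 breaks, C2-H5 forms and C2-O9 breaks. The reacting atoms C2, O9, C5 and H5 make up a ring of four atoms at the transition state.

How did the forecaster get from there to its guesses? The forecaster reasoned that a hydrogen transfer through a four-membered ring is intrinsically costly, since the hydrogen has to bridge two carbons set apart by a single oxygen and the orbital overlap in such a ring should be poor. It thought that the nitrogen on C5 could push electron density toward the departing oxygen, and that the nitrogen on C2 could take up some of the negative charge arriving with the hydrogen. The forecaster judged this help to be limited, so the barrier was still expected to be costly. For the geometry, it reasoned that C2-O9 should be considerably stretched, because the fragments would have to move apart before the hydrogen could be delivered. C5-H5 was expected to stand about midway between bonded and broken. Since both changes would be partly advanced with neither dominant, the forecaster concluded that the transition state would be central.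

Now to the calculation, and geometry comes before energy. Where does the carbon-oxygen bond begin? The optimised reactant has C2-O9 measuring 1.37 Å at the reactant end of the path, and the saddle point has C2-O9 measuring 1.97 Å at the transition state. On that distance, the forecast of 1.95 Å for C2-O9 is 0.02 Å shorter than the calculated value and counts as a hit. Then the hydrogen. It starts with C5-H5 measuring 1.11 Å at the reactant end of the path, and on the way across the structure shows C5-H5 measuring 1.29 Å at the transition state. The forecast of 1.35 Å for C5-H5 is 0.06 Å longer than the calculated value and counts as a hit. And the other side of the hydrogen? There, C2-H5 at the transition state, 1.52 Å, is longer than C5-H5, 1.29 Å.

How far has each bond come? You need a convention for that question: the bond orders are of Wiberg's kind, in the IAO basis and the charges are IAO charges. By this count, C2-O9 has made 70% of its change in bond order at the transition state, while C5-H5 has made 42% of its change in bond order and C2-H5 has made 32% of its change in bond order. The bonds are thus less evenly advanced than the forecaster's guess of "neither dominant" implied, with C2-O9 ahead of C5-H5. Across all of them, on average the three forming and breaking bonds stand at 48% of their change in bond order. As for where the saddle point lies along the way, the blind forecast that the transition state would be central holds: the saddle point is central.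

That leaves the height of the climb. The convention once more: the level is B3LYP-D3(BJ)/def2-SVP in the gas phase and the energies are given in electronic energy, unless something else is named; a barrier is counted from the minimum at the reactant end of the path. On the same geometries, one functional yields a barrier of 74.1 kcal/mol in electronic energy above the minimum at the reactant end of the path at M06-2X/def2-TZVP//B3LYP-D3(BJ)/def2-SVP in the gas phase. Another yields a barrier of 72.5 kcal/mol in electronic energy above the minimum at the reactant end of the path at ωB97M-V/def2-TZVP//B3LYP-D3(BJ)/def2-SVP in the gas phase. The geometry's own method comes out with a barrier of 67.4 kcal/mol in electronic energy above the minimum at the reactant end of the path at B3LYP-D3(BJ)/def2-SVP in the gas phase. Here the blind forecast of 48.0 kcal/mol for the barrier in electronic energy above the minimum at the reactant end of the path at B3LYP-D3(BJ)/def2-SVP in the gas phase lies 19.4 kcal/mol under the calculated value.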